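Exam question: follow the reaction `[N-:2]=[N+:3]=[O:6].CC(=O)c1ccc(C[C:7]#[CH:1])cc1>>CC(=O)c1ccc(C[c:7]2[o:6][n:3][n:2][cH:1]2)cc1` along its path, and state where the transition state lies and how high the barrier stands.

Answer. The structures come first. The partner `CC(=O)c1ccc(C[C:7]#[CH:1])cc1` has a triple bond between C1 and C7. C1 is the terminal carbon and carries one hydrogen. C7 is the inner carbon and carries a methylene group. That methylene group joins C7 to a benzene ring, and the ring bears an acetyl group at the opposite position. The partner `[N-:2]=[N+:3]=[O:6]` is a chain of three atoms, drawn with double bonds along it: N2 stands at one end, N3 in the middle and O6 at the other end.

Reading across the arrow, two bonds form: O6-C7 and N2-C1. The drawn product holds a new ring of five atoms beside the benzene ring. Its members run O6, N3, N2, C1, C7 and back to O6. O6-N3 and N3-N2 stand in that ring, and so does C7-C1. The hydrogen stays on C1 and the methylene group stays on C7. The benzene ring and the acetyl group stay as drawn on both sides of the arrow.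

As drawn, from left to right, this step is a 1,3-dipolar cycloaddition of nitrous oxide to an alkyne.

For the energies, what follows is electronic energy at B3LYP-D3(BJ)/def2-SVP in the gas phase, with each barrier counted from the complex of the two partners, wherever nothing else is named. For the bonds, the bond orders are of Wiberg's kind, in the IAO basis. Along the path the bonds change in one stage.

How high is the barrier on this path? The calculation finds a barrier of 27.6 kcal/mol in electronic energy above the complex of the two partners at B3LYP-D3(BJ)/def2-SVP in the gas phase. Right beside it stands a barrier of 31.9 kcal/mol in electronic energy above the complex of the two partners at ωB97M-V/def2-TZVP//B3LYP-D3(BJ)/def2-SVP in the gas phase.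

Where on the path does the transition state lie? The transition state is reached at 32% of the stretch of the path in which the bonds change.

How far have the forming bonds O6-C7 and N2-C1 come at that point? At the transition state the two forming bonds stand, on average, at 27% of their change in bond order; under 40% counts as early and over 60% as late, so it is early; the per cent of the stretch measures something else, the place on the way.

The atoms to look at along the way are O6 and C7 on one side of the ring, N2 and C1 on the other. For these two pairs, the point at 52% of the stretch of the path in which the bonds change has an electronic energy at B3LYP-D3(BJ)/def2-SVP in the gas phase of 20.3 kcal/mol above the complex of the two partners, with 1.99 Å for O6-C7 (bond order 0.49), 1.78 Å for N2-C1 (0.71).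

The same four atoms are the ones to look at again, with N3 standing between N2 and O6 in the ring. For them, the point at 98% of that stretch has an energy of -34.9 kcal/mol, with 1.43 Å for O6-C7 (bond order 1.07), 1.40 Å for N2-C1 (1.21).

The path goes on beyond the point at 98% of that stretch: the energy there is still 6.2 kcal/mol above the minimum at the product end of the path. The step as a whole comes out with a -41.1 kcal/mol reaction energy in electronic energy between the minima at the two ends of the path at B3LYP-D3(BJ)/def2-SVP in the gas phase.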